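`CCC[C:4]1([S@@:7](C)=[O:3])CC[CH2:6]1`

Three bonds to track, H6-O3, H6-C6 and C4-S7, all in this drawing: `CCC[C:4]1([S@@:7](C)=[O:3])CC[CH2:6]1>>CCC[C:4]1=[CH:6]CC1.C[S:7][OH:3]`. As drawn, from left to right, this step is a sulfoxide syn elimination. The left side is one molecule, a sulfoxide built on a four-membered carbon ring. C4 is a ring carbon with four carbon or sulfur partners: C6, a ring methylene, a propyl chain and the sulfinyl sulfur S7. S7 is a stereocentre as drawn, and it carries a methyl group and O3, with a double bond drawn to O3. C6 is the ring methylene next to C4, and H6 is one of its two hydrogens. The right side is two molecules. One is a cyclobutene with the propyl chain on C4, where C6-C4 rises to a double bond and C6 now bears one hydrogen. The other is methanesulfenic acid: a methyl group on S7, a single bond from S7 to O3, and the former H6 on O3. H6 passes from C6 to O3, so H6-C6 breaks and H6-O3 forms. C4-S7 breaks as well, and that cut separates the sulfur fragment from the ring. The geometries come from B3LYP-D3(BJ)/def2-SVP and stay the same at both levels; all energies are electronic energies in the gas phase; each reaction energy is taken between the separate, relaxed molecules of the two sides. This step's reaction energy is 21.0 kcal/mol at M06-2X/def2-TZVP and 23.0 kcal/mol at ωB97M-V/def2-TZVP, a shift of +2.0 kcal/mol. Within the class, over 121 counted steps, the median shift is +1.9 kcal/mol and eight of ten fall between +1.5 kcal/mol and +2.4 kcal/mol; this step is not among those counted; it lies inside that span. With a further step of this class in hand, the estimate of the reaction energy at ωB97M-V/def2-TZVP is the value at M06-2X/def2-TZVP plus 1.9 kcal/mol, with a margin of 0.5 kcal/mol (how far that span reaches from its median); that margin is on the change of level alone. For this step the rule yields 21.0 kcal/mol plus 1.9 kcal/mol, that is 22.9 kcal/mol, against 23.0 kcal/mol at ωB97M-V/def2-TZVP, 0.1 kcal/mol away, inside the margin; without the median shift the two values lie 2.0 kcal/mol apart.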